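Start at the reactant end of the path, where every bond is still as drawn in the two molecules. The reaction reads `COC(=O)[N-:8][N+:4](C)=[CH2:2].C[C:6]([N+](=O)[O-])=[CH2:5]>>COC(=O)[N:8]1[N:4](C)[CH2:2][CH2:5][C@:6]1(C)[N+](=O)[O-]`. The left-hand molecule has a chain of three atoms, C2, N4 and N8: C2 is a methylene end joined by a double bond to N4, N4 carries a methyl group and a formal positive charge, and N8 carries a formal negative charge and the methoxycarbonyl group. In the other molecule, C5 is a methylene end joined by a double bond to C6, and C6 bears a methyl group and the nitro group.

The step drawn here, read from left to right, is a 1,3-dipolar cycloaddition of an azomethine imine to an alkene.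

The product holds a five-membered ring. Going round it, N8 is joined to N4, N4 to C2, C2 to C5, C5 to C6 and C6 to N8. Two bonds form, C2-C5 and N8-C6. C2-N4 drops to a single bond, and C5-C6 drops to a single bond. N4 and N8 carry no formal charge in the product. The reference group for the shape of the transition state is the nitro group on C6, and that shape here is exo.

The setting, unless another is named: electronic energy, B3LYP-D3(BJ)/def2-SVP, the gas phase, with a barrier measured from the complex of the two partners. By bond order is meant the Wiberg bond order in the IAO basis, by charge the IAO charge. The pairs to watch are C2 with C5 and N8 with C6. At 1% of the stretch of the path in which the bonds change, the electronic energy at B3LYP-D3(BJ)/def2-SVP in the gas phase is 2.2 kcal/mol above the complex of the two partners, with C2-C5 at 2.75 Å (bond order 0.07), N8-C6 at 2.64 Å (0.06).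

Where does the transition state lie? 35% of the stretch of the path in which the bonds change lies before the transition state. The two forming bonds have made 29% of their change in bond order at the transition state, on average: by that measure (under 40% early, over 60% late) it is early; where it lies on the way, in per cent of the stretch, is another measure.

How high does it stand? The calculation gives a 6.3 kcal/mol barrier in electronic energy above the complex of the two partners at B3LYP-D3(BJ)/def2-SVP in the gas phase. Beside it stands a 10.7 kcal/mol barrier in electronic energy above the complex of the two partners at ωB97M-V/def2-TZVP//B3LYP-D3(BJ)/def2-SVP in the gas phase.

Do C2-C5 and N8-C6 change together or one after the other? Along the path N8-C6 lags behind C2-C5. C2-C5 is half changed at 41% of the stretch of the path in which the bonds change, and N8-C6 is half changed at 67% of that stretch. The path has a single stage.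

Return to C2 with C5 and N8 with C6. At 76% of the stretch of the path in which the bonds change, the electronic energy at B3LYP-D3(BJ)/def2-SVP in the gas phase is 12.1 kcal/mol below the complex of the two partners, with C2-C5 at 1.58 Å (bond order 0.93), N8-C6 at 1.96 Å (0.61). At 76% of that stretch the path is not yet at its end: the energy there lies 29.2 kcal/mol above the minimum at the product end of the path. For the whole step the calculation gives a -41.3 kcal/mol reaction energy in electronic energy between the minima at the two ends of the path at B3LYP-D3(BJ)/def2-SVP in the gas phase.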